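`C[N+:7]([C-:8](Cl)[CH:6]=[CH2:3])=[CH2:2]>>C[N:7]1[C:8](Cl)=[CH:6][CH2:3][CH2:2]1`

`C[C-:8]([CH:6]=[CH2:3])[N+:7](C)=[CH2:2]>>C[C:8]1=[CH:6][CH2:3][CH2:2][N:7]1C`

The two reactions drawn here belong to one class: read from left to right, each is a 1,5-electrocyclisation of a C-vinyl azomethine ylide.

The same open chain runs through the chloro member and the methyl member: the methylene carbon C2, the nitrogen N7, the carbon C8, then the vinyl carbons C6 and C3. N7 bears a methyl group and a formal positive charge and is doubly bonded to C2; C8 bears a formal negative charge. In each reaction the two ends of this chain join: the new bond C2-C3 forms, and no bond breaks. N7-C2 drops to a single bond, C6-C3 drops to a single bond, and C8-C6 rises to a double bond. The one group that differs stands on C8: a chlorine atom in the chloro member, a methyl group in the methyl member. C8 is bonded to N7 and C6, and each of these is next to an atom of the new bond. Each product is a neutral five-membered ring with one nitrogen atom, and its ring double bond ends on the carbon that carries the chlorine atom or the methyl group.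

Gaps of 1.0 kcal/mol or less are left uncalled; both members' barriers are counted from the reactant at its lowest located minimum; one set of geometries, from B3LYP-D3(BJ)/def2-SVP, serves both kinds of energy, and the harmonic frequencies come from there too; all barriers here come from one level, B3LYP-D3(BJ)/def2-SVP, in the gas phase; a free energy here means 298.15 K and an ideal gas at 1 atm for every molecule.

The chloro member comes to a barrier of 12.1 kcal/mol in electronic energy, the methyl member to one of 12.9 kcal/mol: 0.8 kcal/mol apart, and so too close to call.

In free energy, the chloro member has a barrier of 12.0 kcal/mol and the methyl member one of 13.1 kcal/mol; the chloro member's is the lower by 1.1 kcal/mol.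

Between electronic energy and free energy the two barriers move by -0.1 kcal/mol (the chloro member) and +0.2 kcal/mol (the methyl member); taken as the methyl member's barrier less the chloro member's, the gap is +0.8 kcal/mol in electronic energy and +1.1 kcal/mol in free energy, a move of 0.3 kcal/mol.

Among 123 counted pairs that 79 reactions of the class form, the median size of a barrier's move is 0.3 kcal/mol, that of a gap's move 0.3 kcal/mol; 0.6 kcal/mol or less is the move of eight gaps in ten; the order that is called in electronic energy, in 61 pairs, stands in free energy in 58, is turned round in none and is too close to call in 3; the count takes in this pair too.

If a further pair of this class is in question, the gap in electronic energy stands for the gap in free energy, give or take 0.6 kcal/mol in eight cases of ten; a single barrier moves no further here than a gap: 0.3 kcal/mol in the median against 0.3 kcal/mol; these numbers are on the change of the kind of energy alone, not on how true the harmonic treatment is.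

The gap of this pair moves by 0.3 kcal/mol, which lies within the 0.6 kcal/mol that covers eight cases of ten; in electronic energy the two are too close to call; in free energy the chloro member has the lower barrier.

How often such an estimate holds was counted on some computed cases of the class; for further cases it may hold less often.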